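`C=C[N+:5](=[CH2:2])[CH2-:3].N[CH:7]=O`

The ring of atoms in which the bonds change has five members at the saddle point, namely C2, N5, C3, C7 and H7, and the reaction is drawn as `C=C[N+:5](=[CH2:2])[CH2-:3].N[CH:7]=O>>C=C[N:5]([CH3:2])[CH2:3][C:7](N)=O`. The steps of one class all share one pattern of changing bonds between the same elements; in this step a carbon-carbon bond forms, a carbon-hydrogen bond forms, a carbon-hydrogen bond breaks and a carbon-nitrogen double bond becomes a single bond; the members are steps that start from two molecules, taken from a public data set and computed anew. The class takes in which changing bonds share an atom and leaves out all else in a structure; in size the members go up to 10 non-hydrogen atoms.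

The azomethine ylide `C=C[N+:5](=[CH2:2])[CH2-:3]` has N5 at its centre. This nitrogen carries a formal plus charge and a vinyl group, and a double bond ties it to the methylene carbon C2. A single bond ties it to C3, a methylene carbon with a formal minus charge. The other molecule, `N[CH:7]=O`, is formamide: its carbonyl carbon C7 bears an oxygen, an amino group and the hydrogen H7.

Two bonds form and one breaks as drawn. C3-C7 forms, joining the negatively charged end of the ylide to the carbonyl carbon of formamide. C7-H7 breaks, and C2-H7 forms in the same step, placing the formamide hydrogen on the other methylene end of the ylide. C2-N5 drops to a single bond.

In the product `C=C[N:5]([CH3:2])[CH2:3][C:7](N)=O`, N5 is a neutral amine nitrogen and C2 is a methyl carbon. C3 is a methylene carbon linking N5 to C7, which is now the carbonyl carbon of an amide.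

B3LYP-D3(BJ)/def2-SVP for energies, geometries and harmonic frequencies alike, ideal gases at 298.15 K and 1 atm each; in this class two molecules meet at the saddle point, and barriers count from the separated molecules. To the electronic barrier are added the changes in zero-point energy and thermal enthalpy and the entropy term, which is minus the temperature times the change in entropy. This step's barrier is 9.2 kcal/mol in electronic energy and 20.4 kcal/mol in free energy: a correction of +11.2 kcal/mol. By itself the entropy term is +12.0 kcal/mol: two molecules that moved freely are one unit at the saddle point, and that motion is now vibration. The class is counted over 64 steps: their median correction is +9.7 kcal/mol, and four in five of them fall between +8.0 kcal/mol and +11.4 kcal/mol; the step told here lies inside that range. On a further step of the class add 9.7 kcal/mol to the electronic barrier and keep a margin of 1.7 kcal/mol: that held in at least four of five counted steps. Here: 9.2 kcal/mol plus 9.7 kcal/mol makes 18.9 kcal/mol, against 20.4 kcal/mol computed: 1.5 kcal/mol apart, inside the margin.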